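`C/[N:7]=[C:1](\C(F)(F)F)[O:9][c:6]1ccc(Cl)cc1>>C[N:7]([C:1](C(F)(F)F)=[O:9])[c:6]1ccc(Cl)cc1`

`C/[N:7]=[C:1](\C(F)(F)F)[O:9][c:6]1ccc(C=O)cc1>>C[N:7]([C:1](C(F)(F)F)=[O:9])[c:6]1ccc(C=O)cc1`

The two reactions drawn here belong to one class: read from left to right, each is a Chapman rearrangement.

The single change between the two structures lies at one ring position: the chloro member carries a chlorine atom where the formyl member carries a formyl group. Everything else in the drawings is common to both. Each reactant is an aryl imidate: C1 is double-bonded to N7, bears a trifluoromethyl group and is singly bonded to O9, which is bonded in turn to C6 of a benzene ring, and N7 bears a methyl group. In both reactions the new bond is C6-N7 and the bond that breaks is C6-O9, so the aryl ring passes from oxygen to nitrogen. At C1, the O9-C1 bond rises to a double bond and the C1-N7 bond drops to a single bond. The varied group stands on none of the reacting atoms and on no atom next to one. It sits on the ring carbon para to C6, three ring bonds from that atom. Each product is a tertiary trifluoroacetamide: N7 bears the methyl group, the aryl ring and C1, and C1 is a carbonyl carbon with O9 as its oxygen and the trifluoromethyl group beside it. The chloro member gives the para-chlorophenyl amide and the formyl member the para-formylphenyl amide.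

A barrier means, for both members, the height above the reactant at its lowest located minimum; gaps of 1.0 kcal/mol or less are left uncalled; each structure is optimised at B3LYP-D3(BJ)/def2-SVP, and the harmonic frequencies are computed on it at the same level; the barriers are given at B3LYP-D3(BJ)/def2-SVP, in the gas phase, all of them; the free energies are for 298.15 K, each molecule taken as an ideal gas at 1 atm.

For the chloro member the barrier in electronic energy is 43.9 kcal/mol, for the formyl member it is 41.2 kcal/mol; the formyl member's is the lower by 2.7 kcal/mol.

In free energy the calculation gives 42.9 kcal/mol for the chloro member and 39.2 kcal/mol for the formyl member: the formyl member has the lower barrier, by 3.7 kcal/mol.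

The change from electronic energy to free energy moves the chloro member's barrier by -1.0 kcal/mol and the formyl member's by -2.0 kcal/mol; taken as the formyl member's barrier less the chloro member's, the gap is -2.7 kcal/mol in electronic energy and -3.7 kcal/mol in free energy, a move of 1.0 kcal/mol.

Taking the counted pairs of the class together, 178 pairs of 132 reactions, a gap moves by 0.5 kcal/mol in the median where a barrier moves by 1.0 kcal/mol (sizes alone), and by 0.9 kcal/mol or less in eight pairs of ten; counted over the 99 pairs whose gap is called in electronic energy: the same order in free energy in 79, the other order in none, too close to call in 20; this pair is one of those counted.

Where a further pair of the class comes in, carry the gap over from electronic energy to free energy unchanged and allow 0.9 kcal/mol, which covers eight cases of ten; the barriers themselves move at least twice as far: 1.0 kcal/mol in the median against 0.5 kcal/mol; what is counted is what the change of the kind of energy does to a pair's gap, not the error of the harmonic treatment.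

Worked on this pair: a move of 1.0 kcal/mol, beyond the allowance of 0.9 kcal/mol; and the order stands: the lower barrier is the formyl member's in electronic energy and in free energy.

How often such an estimate holds was counted on some computed cases of the class; for further cases it may hold less often.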